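Notes to self on the carboxyl shift in `O=[C:6](O)[C:9](=[C:5]=[NH:8])[OH:3]`. Start with what sits where. C9 carries three things: the hydroxyl oxygen O3, the carboxyl carbon C6, and a double bond to C5. C5 is the middle carbon of a cumulated unit, double-bonded to C9 on one side and to N8 on the other, and N8 bears a hydrogen. In the product `[H]/[N:8]=[C:5]([C:6](=O)O)/[C-:9]=[O+:3]/[H]` the carboxyl group stands on C5, which still has its double bond to N8, while C9 is left with only C5 and O3 as neighbours and is drawn with a formal negative charge next to a formally positive O3. So the skeleton changes in two places: C6-C9 breaks and C6-C5 forms. The three reacting carbons C6, C9 and C5 make a ring of three atoms at the transition state.

What would one say from the drawings alone? The forecaster pictured a bridged arrangement in which the migrating carbon should be partly bonded to both termini at once. It reasoned that a carboxyl group would migrate poorly, and that C5 would not welcome such a substituent. The forecaster thought that the lone pair on O3 would help C9 as the carboxyl group leaves, but that the product should still lie above the reactant in energy. The forecaster argued that the transition state would therefore look like the product and come late. Making and breaking were expected to happen in the same bridged region, so that the two bonds would change together. The forecaster expected no intermediate and no hidden second phase, and it guessed a barrier value to go with all that.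

Now the path itself. Two conventions to fix for these notes: unless something else is named, an energy here is an electronic energy at B3LYP-D3(BJ)/def2-SVP in the gas phase, and a barrier is counted from the minimum at the reactant end of the path; and by bond order is meant the Wiberg bond order in the IAO basis, by charge the IAO charge.

The thing to watch is where C6 stands between its two partners. Around the middle of the stretch the bridge looks like this: 51% into the stretch of the path in which the bonds change, the electronic energy at B3LYP-D3(BJ)/def2-SVP in the gas phase stands at 55.3 kcal/mol above the minimum at the reactant end of the path; C6-C5 is 1.89 Å long (bond order 0.32), C6-C9 is 1.83 Å long (0.60).

Where does the top of the climb come? In the calculation, the transition state comes at 64% of the stretch of the path in which the bonds change. On the position of that saddle point, the blind forecast that the transition state would be late does not hold: judged by how far the bond changes have come, the transition state is central.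

How high is it? The path's own level yields a barrier in electronic energy above the minimum at the reactant end of the path at B3LYP-D3(BJ)/def2-SVP in the gas phase that comes to 60.2 kcal/mol. A single point on the same geometry returns a barrier in electronic energy above the minimum at the reactant end of the path at ωB97M-V/def2-TZVP//B3LYP-D3(BJ)/def2-SVP in the gas phase that comes to 59.4 kcal/mol. The blind forecast of 52.0 kcal/mol for the barrier in electronic energy above the minimum at the reactant end of the path at B3LYP-D3(BJ)/def2-SVP in the gas phase was 8.2 kcal/mol too low.

Next, look past the top, again at the two distances from C6 and at the energy there: 76% into the stretch of the path in which the bonds change, the electronic energy at B3LYP-D3(BJ)/def2-SVP in the gas phase stands at 57.0 kcal/mol above the minimum at the reactant end of the path; C6-C5 is 1.66 Å long (bond order 0.70), C6-C9 is 2.09 Å long (0.20).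

Then the timing of the two bonds. For the forming bond, C6-C5 is half changed at 61% of the stretch of the path in which the bonds change, and for the breaking one, C6-C9 is half changed at 56% of that stretch. As to their sequence, the blind forecast that the two bonds would change together along the path is left without a verdict here.

What remains is the overall shape of the path: the forecast that the path would run in one stage holds: the path runs in one stage.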